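`O=C1CC[N+:3](=[CH2:5])[N-:9]1.C[C:6](CO)=[CH2:4]>>C[C@:6]1(CO)[CH2:5][N:3]2CCC(=O)[N:9]2[CH2:4]1`

`O=C1CC[N+:3](=[CH2:5])[N-:9]1.CO[C:6](C)=[CH2:4]>>CO[C@:6]1(C)[CH2:5][N:3]2CCC(=O)[N:9]2[CH2:4]1`

Each of the two reactions drawn here, read from left to right, is a 1,3-dipolar cycloaddition of an azomethine imine to an alkene.

Same in the hydroxymethyl member and the methoxy member: the azomethine imine, a five-membered ring of two adjacent nitrogens, two methylene carbons and a carbonyl carbon. N9 is bonded to the carbonyl carbon and carries the formal negative charge. N3 carries the formal positive charge and is double-bonded to C5, a methylene outside the ring. The alkene is also a terminal one in both: C4 is the bare methylene end, and C6 is the inner carbon, with a methyl group on it.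

Two bonds form, C5-C6 and N9-C4. No bond is drawn as breaking outright: C5-N3 drops to a single bond, and C6-C4 drops to a single bond.

The one change is the remaining group on C6. The hydroxymethyl member has a hydroxymethyl group there, attached through carbon; the methoxy member has a methoxy group, attached through oxygen. The varied group therefore sits directly on an atom that gains a bond.

Each product is a neutral bicycle, two five-membered rings sharing the nitrogen-nitrogen bond. C6 is a ring carbon in the product, a stereocentre still holding the methyl group and the varied group.

At 1.0 kcal/mol or less a gap counts as too close to call; electronic energy and the gas phase apply to every barrier here; either member's barrier starts from the separated molecules; both levels use one set of geometries, optimised at B3LYP-D3(BJ)/def2-SVP.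

The hydroxymethyl member comes to a barrier of 17.5 kcal/mol at B3LYP/def2-SVP, the methoxy member to one of 23.8 kcal/mol, a gap of 6.3 kcal/mol with the hydroxymethyl member as the lower.

The hydroxymethyl member's barrier stands at 7.9 kcal/mol and the methoxy member's at 14.5 kcal/mol at B3LYP-D3(BJ)/def2-SVP: the two lie 6.6 kcal/mol apart, and the hydroxymethyl member has the lower barrier.

Between B3LYP/def2-SVP and B3LYP-D3(BJ)/def2-SVP the two barriers move by -9.6 kcal/mol (the hydroxymethyl member) and -9.3 kcal/mol (the methoxy member); taken as the methoxy member's barrier less the hydroxymethyl member's, the gap is +6.3 kcal/mol at B3LYP/def2-SVP and +6.6 kcal/mol at B3LYP-D3(BJ)/def2-SVP, a move of 0.3 kcal/mol.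

Across 105 counted pairs of 134 reactions in this class, the sizes of the moves have these medians: 9.3 kcal/mol for a barrier, 0.8 kcal/mol for a gap; for eight of ten gaps the move is 1.3 kcal/mol or less; 74 of the pairs have a gap that is called at B3LYP/def2-SVP: at B3LYP-D3(BJ)/def2-SVP the order is kept in 65 of these, turned round in none and too close to call in 9; this pair is one of those counted.

For a further pair of this class, the gap at B3LYP/def2-SVP carries over to B3LYP-D3(BJ)/def2-SVP as it is, within 1.3 kcal/mol in eight cases of ten; a single barrier is another matter: its median move, 9.3 kcal/mol, is at least twice the gap's, 0.8 kcal/mol; these numbers are on the change of level alone, not on how true either level is.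

The gap of this pair moves by 0.3 kcal/mol, which lies within the 1.3 kcal/mol that covers eight cases of ten; the order of the two holds, with the hydroxymethyl member the lower at B3LYP/def2-SVP as at B3LYP-D3(BJ)/def2-SVP.

How often such an estimate holds was counted on some computed cases of the class; for further cases it may hold less often.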